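The bonds that have to be made and broken are read from the reaction as drawn: `CC(=O)[C:2]#[N+:6][N-:8]C.C[C@@H](C(F)(F)F)[CH:5]=[O:7]>>CC(=O)[C:2]1=[N:6][N:8](C)[C@@H:5]([C@@H](C)C(F)(F)F)[O:7]1`. As drawn, from left to right, this step is a 1,3-dipolar cycloaddition of a nitrile imine to a carbonyl group.

Two bonds form, C2-O7 and N8-C5. Among the changes of order, C2-N6 drops to a double bond and O7-C5 drops to a single bond. Each new bond joins one end of a three-atom chain to one end of a carbonyl group: carbon C2 takes the oxygen O7, and nitrogen N8 takes the carbon C5.

The chain belongs to the partner `CC(=O)[C:2]#[N+:6][N-:8]C`. Its atoms run C2, N6, N8: C2 is triply bonded to N6, which carries the formal positive charge, and N6 is singly bonded to N8, which carries the formal negative charge. C2 bears an acetyl group, so another carbonyl group stands directly next to this reacting atom. N8 bears a methyl group, and N6 carries no substituent.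

The carbonyl group belongs to the partner `C[C@@H](C(F)(F)F)[CH:5]=[O:7]`, an aldehyde. A double bond joins C5 to O7, and C5 bears one hydrogen. Its other substituent is a carbon drawn as a stereocentre, which carries a hydrogen, a methyl group and a trifluoromethyl group. The trifluoromethyl group therefore stands on the carbon next to C5, and not on C5 itself.

At the saddle point the reacting atoms C2, N6, N8, C5 and O7 form a ring of five atoms.

The product is `CC(=O)[C:2]1=[N:6][N:8](C)[C@@H:5]([C@@H](C)C(F)(F)F)[O:7]1`, drawn with no formal charges. Its ring has five members, two carbons, two nitrogens and one oxygen, in the sequence C2, N6, N8, C5, O7. C2 is double bonded to N6 and singly bonded to O7, and it still bears the acetyl group. N8 is bonded to N6 and C5 and still bears its methyl group. C5 is bonded to N8 and O7, keeps its hydrogen and its side chain, and is drawn as a new stereocentre beside the one already present. The acetyl group and the side chain stand outside the ring, unchanged as drawn.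

Energies are electronic, at B3LYP-D3(BJ)/def2-SVP in the gas phase, counted from the complex of the two partners; how far a bond has come means the share made of its change in Wiberg bond order between the path's two ends. 8.9 kcal/mol is the barrier, -38.6 kcal/mol the reaction energy. At the saddle point C2-O7 measures 2.11 Å (bond order 0.23) and N8-C5 measures 2.10 Å (bond order 0.34). 28%: so far, on the mean, the two forming bonds have come at the saddle point; over 54 steps of the class, computed alike, the median is 26%, and the middle eight tenths run from 25% to 29%: this step lies at the upper edge of that span, within a point of its end. Halved at the median of their reaction energies, -42.9 kcal/mol, these steps show a median of 26% at the saddle points of the more downhill half and of 27% in the other half: within a point of each other: in this class the two halves do not part; this step is of the less downhill half. Over 154 classes computed alike the classes' saddle points lie at a median of 26% in the most downhill third of the classes, by their median reaction energies (-108.0 kcal/mol to -35.0 kcal/mol), of 39% in the middle third and of 51% in the third at the uphill end (-10.0 kcal/mol to +38.3 kcal/mol); this step's class, at -42.9 kcal/mol, stands in the first third; for related steps textbooks know this direction, the more downhill the earlier the saddle point, as the Hammond postulate. On a next step of this step's class allow for 3 points to either side of the class's median: eight of ten or more of its steps lie within that.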